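Look at the groups on the reacting atoms in `Fc1ccc([N:8]=[N+:5]=[N-:6])cc1.C[C:7]#[C:9]c1ccoc1>>C[c:7]1[n:6][n:5][n:8](-c2ccc(F)cc2)[c:9]1-c1ccoc1`. The azide has its fluorophenyl ring on N8, at one end of the chain N8, N5, N6, and the fluorine sits para to N8 on that ring. The other end of the chain, N6, carries no group at all. As drawn, N5 bears the plus charge and N6 the minus charge. The alkyne has two different ends: C7 carries a methyl group, and C9 carries the furan ring, joined through a ring carbon that is not bonded to the ring oxygen.

The step drawn here, read from left to right, is a 1,3-dipolar cycloaddition of an azide to an alkyne.

Reading the drawing from left to right, two bonds form: N8-C9 and N6-C7. The nitrogen with the fluorophenyl ring therefore ends up joined to the carbon with the furan ring, and the bare nitrogen N6 ends up joined to the carbon with the methyl group. The product has one new five-membered ring, made of three nitrogens and two carbons. Every atom of both partners is still there, and each group stays where it was: the fluorophenyl ring on N8, the methyl group on C7, the furan ring on C9. That much comes straight from the structures. The height of the pass between the two ends and the place of its top are still open.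

Throughout, the setting, unless another is named: electronic energy, B3LYP-D3(BJ)/def2-SVP, the gas phase, with a barrier measured from the complex of the two partners. Where a bond order appears, the bond orders are of Wiberg's kind, in the IAO basis.

Along the path, the atoms to watch are N8 with C9 and N6 with C7. For those two pairs, the point at 2% of the stretch of the path in which the bonds change has an electronic energy at B3LYP-D3(BJ)/def2-SVP in the gas phase of 17.1 kcal/mol above the complex of the two partners, with 2.53 Å for N8-C9 (bond order 0.06), 2.43 Å for N6-C7 (0.08).

How high is the pass? The calculation gives a 23.2 kcal/mol barrier at B3LYP-D3(BJ)/def2-SVP in the gas phase, in electronic energy, above the complex of the two partners. Beside it stands a 27.1 kcal/mol barrier at ωB97M-V/def2-TZVP//B3LYP-D3(BJ)/def2-SVP in the gas phase, in electronic energy, above the complex of the two partners.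

At the transition state the reacting atoms form a ring of five atoms: N8, N5, N6, C7 and C9. Where on the path does that transition state stand? In the calculation, 26% of the stretch of the path in which the bonds change lies before the transition state. Does that make it early or late? Here, early or late is judged here by the bond orders: on average the two forming bonds have come 22% of their way at the transition state (early under 40%, late over 60%), which makes it early; the place on the way, in per cent of the stretch, is a second measure.

The path has a single stage.

Now back to the two pairs, N8 with C9 and N6 with C7, on the far side of the pass. For these atoms, the point at 97% of the stretch of the path in which the bonds change has an electronic energy at B3LYP-D3(BJ)/def2-SVP in the gas phase of 39.4 kcal/mol below the complex of the two partners, with 1.46 Å for N8-C9 (bond order 1.12), 1.38 Å for N6-C7 (1.27).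

At 97% of that stretch the path is not yet at its end: the energy there lies 19.3 kcal/mol above the minimum at the product end of the path. Across the whole step there is a reaction energy of -58.7 kcal/mol at B3LYP-D3(BJ)/def2-SVP in the gas phase, in electronic energy, between the minima at the two ends of the path.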